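The groups at the reacting atoms can be read off the drawing: `CC[B:5](CC)[CH2:2][C:3](CC#N)=[O:8]>>CC[B:5](CC)[O:8][C:3](CC#N)=[CH2:2]`. On the left, boron B5 bears two ethyl groups and the methylene carbon C2, and C2 stands next to the carbonyl carbon C3. Besides C2, C3 carries the doubly bonded oxygen O8 and a second methylene carbon, and that carbon bears the cyano group. As drawn, from left to right, this step is a 1,3-shift of boron from carbon to oxygen in an alpha-boryl ketone. At boron, B5-O8 forms and B5-C2 breaks. Between the same atoms, C2-C3 rises to a double bond and C3-O8 drops to a single bond. What is new in the product is a boron-oxygen link and a carbon-carbon double bond: B5 now bears O8 in place of C2, O8 joins boron to C3, and C2 is a methylene end doubly bonded to C3, which also carries O8 and the cyano-bearing methylene group. Barriers from the reactant at its lowest located minimum, in electronic energy, in the gas phase, on geometries optimised at B3LYP-D3(BJ)/def2-SVP. This step's barrier is 12.9 kcal/mol at B3LYP/def2-SVP and 14.7 kcal/mol at B3LYP-D3(BJ)/def2-SVP: it moves by +1.8 kcal/mol. The moves of 88 steps computed alike in its class have the median +0.9 kcal/mol; eight of ten of those steps lie between 0.0 kcal/mol and +2.4 kcal/mol: this step lies inside that span. A median move of +0.9 kcal/mol is less than the scatter around it: the allowance counts for more than the median; take what B3LYP/def2-SVP gives for the barrier of a next step computed alike, add the class's median, and the result estimates the B3LYP-D3(BJ)/def2-SVP barrier within an allowance of 1.5 kcal/mol: the sum lay that near in eight of ten or more of the steps counted. If nothing is added, this step's barrier at B3LYP/def2-SVP is 1.8 kcal/mol off the one at B3LYP-D3(BJ)/def2-SVP; the sum comes to 13.8 kcal/mol with the median, 0.9 kcal/mol away: within the allowance. This step is not among the 88 steps counted.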